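What can be read off the drawings before any energy is asked for? The diene `Cl[C:5]1=[CH:7]C[CH:4]=[CH:2]1` is a five-membered ring whose conjugated carbons run C7, C5, C2, C4, with a chlorine on C5 and a methylene group joining C7 to C4. Its partner `[CH2:3]=[C:8](Cl)C=O` carries a chlorine and an aldehyde group on C8, while C3 is a bare methylene end. C7-C3 forms and C4-C8 forms, giving `O=C[C@@:8]1(Cl)[CH2:3][C@@H:7]2C[C@H:4]1[CH:2]=[C:5]2Cl`; C5-C2 rises to a double bond, and C7-C5, C2-C4 and C3-C8 each drop to a single bond. The reacting atoms make a ring of six at the transition state, which is endo, with the aldehyde's carbonyl group s-cis to the reacting double bond beside it.

How high should the climb be? The forecaster reasoned that the ring keeps the diene ready to react, so that no conformational price would be due. It thought the aldehyde group would pull the barrier down. It expected the doubly substituted C8 to push the barrier back up and to trim the energy released. The chlorine on C5 was thought to dull the diene slightly. The forecaster concluded that turning two pi bonds into two sigma bonds should release energy.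

A number needs a convention: what follows is electronic energy at ωB97M-V/def2-TZVP on geometries from B3LYP-D3(BJ)/def2-SVP in the gas phase wherever nothing else is named, with each barrier counted from the separated molecules. The saddle point then stands at a barrier of 10.7 kcal/mol in electronic energy above the separated molecules at ωB97M-V/def2-TZVP//B3LYP-D3(BJ)/def2-SVP in the gas phase. On that height, the blind forecast of 16.0 kcal/mol for the barrier in electronic energy above the separated molecules at ωB97M-V/def2-TZVP//B3LYP-D3(BJ)/def2-SVP in the gas phase came out 5.3 kcal/mol too high. The product side is reached with a -32.0 kcal/mol reaction energy in electronic energy between the separate, relaxed molecules of the two sides at ωB97M-V/def2-TZVP//B3LYP-D3(BJ)/def2-SVP in the gas phase. The blind forecast of -23.0 kcal/mol for the reaction energy in electronic energy between the separate, relaxed molecules of the two sides at ωB97M-V/def2-TZVP//B3LYP-D3(BJ)/def2-SVP in the gas phase came out 9.0 kcal/mol too high.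

Is that the only figure this saddle point can bear? Zero-point energy is the vibrational energy that a molecule keeps even in its lowest vibrational state. With it included, the calculation gives a barrier of 12.6 kcal/mol in electronic energy with zero-point energy above the separated molecules at ωB97M-V/def2-TZVP//B3LYP-D3(BJ)/def2-SVP in the gas phase. What does the thermal correction do? For enthalpy, going from electronic energy to enthalpy at B3LYP-D3(BJ)/def2-SVP in the gas phase raises the barrier, counted from the separated molecules, by 1.3 kcal/mol. The next kind to ask about is free energy, where the climb comes out as a barrier of 25.8 kcal/mol in free energy (harmonic, 1 atm) above the separated molecules at ωB97M-V/def2-TZVP//B3LYP-D3(BJ)/def2-SVP in the gas phase. How much hangs on the soft vibrations? Treating them differently yields a barrier of 26.3 kcal/mol in free energy (low modes after Grimme, 1 atm) above the separated molecules at ωB97M-V/def2-TZVP//B3LYP-D3(BJ)/def2-SVP in the gas phase. And on the standard state? Keeping that treatment and changing the reference concentration leaves a barrier of 24.4 kcal/mol in free energy (low modes after Grimme, 1 M) above the separated molecules at ωB97M-V/def2-TZVP//B3LYP-D3(BJ)/def2-SVP in the gas phase.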